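Look at the ether `[CH2:2]=[CH:6][O:1][CH2:9]/[CH:8]=[CH:4]/C` and read off what sits where. O1 is the hinge. On one side it carries a vinyl group, C6 double-bonded to the methylene end C2. On the other side it carries the methylene C9, which leads to C8 and then to C4, and C4 bears a methyl group. Count the chain from C2 through C6, O1, C9 and C8 to C4 and you have six atoms. What has to happen to reach `[CH2:9]=[CH:8][C@H:4](C)[CH2:2][CH:6]=[O:1]`? C2-C4 forms and O1-C9 breaks. C6-O1 rises to a double bond, and C9-C8 rises to a double bond. C2-C6 drops to a single bond, and C8-C4 drops to a single bond. The reacting atoms form a ring of six atoms at the transition state, in the chair shape.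

How high would you guess the climb to be? The forecaster reasoned that the methyl group on C4 could take a pseudo-equatorial place in the chair and should cost next to nothing there. It thought that the methyl would also steady some developing radical or cationic character at C4, so it expected a barrier in the usual range for simple ethers of this kind. For the reaction energy, the forecaster argued that a carbonyl pi bond should outweigh the alkene pi bond given up. It expected a small penalty from the product's alkene having lost its methyl substituent.

Before any number, fix the convention: barriers are counted from the reactant at its lowest located minimum; unless something else is named they are given in electronic energy, in the gas phase, at ωB97M-V/def2-TZVP//B3LYP-D3(BJ)/def2-SVP. On the height of the climb, the blind forecast of 27.5 kcal/mol for the barrier in electronic energy above the reactant at its lowest located minimum at ωB97M-V/def2-TZVP//B3LYP-D3(BJ)/def2-SVP in the gas phase came out 5.8 kcal/mol too low. On the reaction energy, the blind forecast of -17.0 kcal/mol for the reaction energy in electronic energy between the separate, relaxed molecules of the two sides at ωB97M-V/def2-TZVP//B3LYP-D3(BJ)/def2-SVP in the gas phase came out 1.1 kcal/mol too low, which counts as a hit.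

Is that barrier the only figure this saddle point can carry? Change the starting point, and the calculation gives a 31.8 kcal/mol barrier in electronic energy above the minimum at the reactant end of the path at ωB97M-V/def2-TZVP//B3LYP-D3(BJ)/def2-SVP in the gas phase. Now keep the geometry and change the level: the same saddle point gives a barrier in electronic energy above the reactant at its lowest located minimum in the gas phase of 28.6 kcal/mol at B3LYP-D3(BJ)/def2-SVP, 26.6 kcal/mol at B3LYP-D3(BJ)/def2-TZVP, 31.5 kcal/mol at PBE0-D3(BJ)/def2-SVP, 35.2 kcal/mol at ωB97X-D/def2-SVP and 33.3 kcal/mol at ωB97M-V/def2-TZVP. Against the geometry's own level, going from B3LYP-D3(BJ)/def2-SVP to B3LYP-D3(BJ)/def2-TZVP//B3LYP-D3(BJ)/def2-SVP, in electronic energy in the gas phase, lowers the barrier by 1.9 kcal/mol. With another functional, going from B3LYP-D3(BJ)/def2-SVP to PBE0-D3(BJ)/def2-SVP//B3LYP-D3(BJ)/def2-SVP, in electronic energy in the gas phase, raises the barrier by 3.0 kcal/mol. And for the third, going from B3LYP-D3(BJ)/def2-SVP to ωB97X-D/def2-SVP//B3LYP-D3(BJ)/def2-SVP, in electronic energy in the gas phase, raises the barrier by 6.7 kcal/mol.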